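`[cH:11]1[c:6](cc(c(c1OC)OC)OC)-[n:4]1[c:1](-[c:10]2[cH:2]cc(c[c:5]2[F:8])F)[cH:3]n(c1=O)C(=O)C`

How high is the barrier to turning the difluorophenyl ring about C1-C10 in this molecule?

`[cH:11]1[c:6](cc(c(c1OC)OC)OC)-[n:4]1[c:1](-[c:10]2[cH:2]cc(c[c:5]2[F:8])F)[cH:3]n(c1=O)C(=O)C`

The central ring carries the difluorophenyl ring on C1, a trimethoxyphenyl ring on N4 and an acetyl group on its other nitrogen. The moving part is the difluorophenyl ring, joined through C1-C10. No bond forms or breaks: this is a biaryl-type turn through the plane. Next to the axis, C5 bears a fluorine, C2 bears a hydrogen, N4 bears an aryl ring and C3 bears a hydrogen. In the flat form N4 lines up with C2, and C3 with C5. A forecast made from the drawing alone comes first, and the calculation follows it. Both energies and geometries were taken from OrbMol v2, a neural network potential.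

The forecaster began with the neighbours of the moving ring: N4 carried the large trimethoxyphenyl ring, while C3 carried only H3, and the central ring splayed its outer bonds wide, which it took to ease every contact somewhat. In the flat form it judged the contact of F8 with H3 tight but mildly favourable, the fluorine being negative and that hydrogen fairly acidic beside the acetylated nitrogen. It placed the real strain on the other side, where H2 was driven into the ipso carbon C6. The trimethoxyphenyl ring, it reasoned, stayed almost perpendicular to the central ring and could bend away only a little, with C1-C10 and N4-C6 splaying apart, which left H2 pressing on the face of that ring at moderate cost. Conjugation between the electron-rich ene-urea ring and the fluoroaryl ring was taken to repay part of this, which pointed to a modest barrier, well below that of the opposite flat form with fluorine against the aryl ring. For the start it pictured the adjacent aryl rings offset and partly stacked, with the fluoroaryl ring turned well out of the plane as conjugation balanced the ortho fluorine and the neighbouring ring.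

The energy comes first, then the geometry, then the contacts, and each forecast gets its verdict in turn. The measure is gas-phase electronic energy, from the first minimum, except where stated. The computation yields a climb of 3.5 kcal/mol in electronic energy to the saddle point and a free energy barrier of 4.3 kcal/mol at 298 K (low modes after Grimme). A single starting conformer stands behind the barrier. The guess of 6.0 kcal/mol for the barrier in electronic energy was 2.5 kcal/mol too high. The ends of the path come next. The end lies at 0.1 kcal/mol in electronic energy against the start, which counts as level. In free energy at 298 K the end lies at -0.1 kcal/mol against the start.

The geometry at the saddle point and at both ends follows. At the top the twist about C1-C10 comes to 0°; it is about 40° at the outset and about 40° at the finish. On the twist at the start the forecaster said 52°, which is about 12° too wide. The torsion angle N4-C1-C10-C5 measures 180° at the top. The angle C1-C10-C5 is 122° at the outset, 121° at the top and 122° at the finish.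

Contacts complete the picture, beginning on the side of the trimethoxyphenyl ring. Where N4 passes C2, the nearest approach is C6···H2 at 2.28 Å. At the top, where C3 meets C5, H3···F8 is down to 2.19 Å. The potential imitates ωB97M-V with def2-TZVPD. Motion elsewhere in the molecule deserves a line. The group joined through C6-N4 turns as well. A last word sets the limit of this answer. Only this passage was computed, not the one that brings N4 past C5.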